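Take the drawing and read off what sits on the reacting atoms: `CO[B:8](OC)[CH2:6][C:3](c1ccc(Cl)cc1)=[O:4]>>CO[B:8](OC)[O:4][C:3](c1ccc(Cl)cc1)=[CH2:6]`. As drawn, from left to right, this step is a 1,3-shift of boron from carbon to oxygen in an alpha-boryl ketone. What do you have on the left? A ketone whose carbonyl carbon, C3, is double-bonded to the oxygen O4 and carries a para-chlorophenyl ring on one side and the methylene carbon C6 on the other. C6 bears two hydrogens and links C3 to boron. That boron, B8, carries two methoxy groups, and with C6 as its third partner it is a neutral, three-coordinate centre. And on the right? The product is a borate ester of an enol: C3 holds the para-chlorophenyl ring and O4, and C6 is now a methylene end of a carbon-carbon double bond. B8 has three oxygens around it, those of the two methoxy groups and O4. Which bonds differ between the two sides? B8-O4 forms, and B8-C6 breaks, as boron passes from C6 to O4. Between these two ends of the shift, C6-C3 rises to a double bond, and C3-O4 drops to a single bond. What does that do to the neighbours of each end? O4 has one neighbour on the left, C3, and two on the right, C3 and B8. C6 has boron and C3 as its neighbours among the heavy atoms on the left, and C3 alone on the right.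

The comparison is of electronic energies in the gas phase; one set of geometries, optimised at B3LYP-D3(BJ)/def2-SVP, serves both levels; by reaction energy is meant the difference between the reactant and the product, each at its lowest located minimum. This step's reaction energy reads -12.8 kcal/mol at M06-2X/def2-TZVP and -9.4 kcal/mol at ωB97M-V/def2-TZVP: the reaction energy shifts by +3.4 kcal/mol. Within the class, over 68 counted steps, the shift has a median of +2.8 kcal/mol, eight of ten from +2.5 kcal/mol to +3.6 kcal/mol; among those counted, this step lies inside that span. On a further step of the class, its reaction energy at M06-2X/def2-TZVP plus 2.8 kcal/mol stands for the one at ωB97M-V/def2-TZVP, with a margin of 0.8 kcal/mol, that span's farthest reach from its median; what the margin covers is the shift's spread among the counted steps, not the error of either level. For this step the rule yields -12.8 kcal/mol plus 2.8 kcal/mol, that is -10.0 kcal/mol, where ωB97M-V/def2-TZVP gives -9.4 kcal/mol, a gap of 0.6 kcal/mol, inside the margin.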